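On seeing `CC(C)([C:4](O)=[O:5])[CH:6]([NH2:2])[CH3:1]` set beside `[H]/[N:2]=[CH:6]/C(C)(C)[C:4](O)([OH:5])[CH3:1]`, the forecaster thought of a methyl group that has to cross from one carbon to another with nothing to pull it. What do the drawn structures themselves say? The methyl carbon C1 sits on C6, which also carries the amine nitrogen N2. A quaternary carbon separates C6 from the carboxyl carbon C4. In the product C1 stands on C4, the former H2 stands on O5, the C4-O5 double bond has become a single bond, and C6 is joined to N2 by a double bond. Two bonds break, two bonds form, and the reacting atoms make a ring of six atoms at the transition state.

The forecaster reasoned that an alkyl group would be a poor migrating group in this setting. It reasoned that the only push could come from the nitrogen as the imine forms. The barrier was therefore expected to lie well above those of ordinary proton transfers, near the cost of simply breaking a bond. The forecaster judged the product to be the less stable side, and it concluded that the transition state should resemble the product. From that position the forecaster inferred a stretched N2-H2 bond, and it expected the new O5-H2 contact to be already fairly short.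

What has to be known to test this? The carbon skeleton comes up at the start of the enquiry. The optimised reactant has C6-C1 measuring 1.54 Å at the reactant end of the path, and the saddle point has C6-C1 measuring 2.41 Å at the transition state with C1-C4 measuring 2.05 Å. Where, then, is the proton? The amine begins with N2-H2 measuring 1.02 Å at the reactant end of the path, and at the top of the path the calculation finds N2-H2 measuring 1.08 Å at the transition state. The forecast of 1.35 Å for N2-H2 came out 0.27 Å too long. How close has the proton come to the oxygen? The same geometry shows O5-H2 measuring 1.57 Å, against O5-H2 measuring 0.98 Å at the product end of the path. On that distance, the blind forecast of 1.18 Å for O5-H2 at the transition state came out 0.39 Å too short.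

Lengths alone leave open how far each bond has changed, and for that a definition is needed: by bond order is meant the Wiberg bond order in the IAO basis, by charge the IAO charge, at B3LYP-D3(BJ)/def2-SVP. For the methyl carbon, C6-C1 has made 78% of its change in bond order at the transition state, and C1-C4 has made 51% of its change in bond order. For the proton, N2-H2 has made 25% of its change in bond order, and O5-H2 has made 22% of its change in bond order. Does the sequence along the path say the same of the proton? In the computed path along the path C6-C1 changes before N2-H2, and along the path N2-H2 and O5-H2 change together. What do the four bonds give as a whole? The answer is that on average the four forming and breaking bonds stand at 44% of their change in bond order at the transition state. As to where the saddle point lies, the blind forecast that the transition state would be late does not hold: the saddle point is central.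

How does the charge move while the methyl group is between its two carbons? C1 carries a charge of -0.40 e on C1 at the reactant end of the path and a charge of -0.59 e on C1 at the transition state. The nitrogen has a charge of -0.56 e on N2 at the reactant end of the path and a charge of -0.36 e on N2 at the transition state.

There remains the height of the climb, and an energy needs its convention stated: barriers are counted from the minimum at the reactant end of the path; unless something else is named they are given in electronic energy, in the gas phase, at ωB97M-V/def2-TZVP//B3LYP-D3(BJ)/def2-SVP. Between the two ends the computation yields a reaction energy of 19.4 kcal/mol in electronic energy between the minima at the two ends of the path at ωB97M-V/def2-TZVP//B3LYP-D3(BJ)/def2-SVP in the gas phase. For the step itself the result is a barrier in electronic energy above the minimum at the reactant end of the path at ωB97M-V/def2-TZVP//B3LYP-D3(BJ)/def2-SVP in the gas phase that comes to 79.3 kcal/mol. Regarding this quantity, the blind forecast of 78.0 kcal/mol for the barrier in electronic energy above the minimum at the reactant end of the path at ωB97M-V/def2-TZVP//B3LYP-D3(BJ)/def2-SVP in the gas phase came out 1.3 kcal/mol too low, which counts as a hit.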